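`[H]/[N:5]=[C:9]1\[O:8][CH2:2][O:1][CH2:3]1`

Two bonds have to break and one has to form in this step: C3-O1 breaks, C2-O8 breaks, and N5-C3 forms. The starting material `[H]/[N:5]=[C:9]1\[O:8][CH2:2][O:1][CH2:3]1` is a five-membered ring in which C9 carries the exocyclic imine nitrogen N5 and is joined within the ring to O8 and to C3. The methylene carbon C2 lies between the two ring oxygens O8 and O1, and O1 is joined to C3. Once the two carbon-oxygen bonds are cut, O1 and C2 leave as `[O:1]=[CH2:2]`, in which O1-C2 rises to a double bond. What remains is `[NH:5]1[C:9](=[O:8])[CH2:3]1`, a three-membered ring of N5, C9 and C3. In it C9-O8 rises to a double bond, and N5-C9 drops to a single bond. The whole change reads `[H]/[N:5]=[C:9]1\[O:8][CH2:2][O:1][CH2:3]1>>[NH:5]1[C:9](=[O:8])[CH2:3]1.[O:1]=[CH2:2]`.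

At the saddle point the reacting atoms form a ring of six atoms. The saddle point and the minima on both sides of it were optimised at B3LYP-D3(BJ)/def2-SVP, and every other level discussed below is a single point on those structures.

The case is of interest here for what it shows about the number attached to such a step. How high is the barrier at the level of the optimisation? What does the dispersion term contribute to it? What do the other levels give for the same saddle point, and what do they give for the reaction energy?

A convention is needed at this point: what follows is electronic energy at B3LYP-D3(BJ)/def2-SVP in the gas phase wherever nothing else is named, with each barrier counted from the minimum at the reactant end of the path. For the fragmentation the optimised structures yield a 63.3 kcal/mol barrier in electronic energy above the minimum at the reactant end of the path at B3LYP-D3(BJ)/def2-SVP in the gas phase. The accompanying quantity for the two ends is a reaction energy in electronic energy between the minima at the two ends of the path at B3LYP-D3(BJ)/def2-SVP in the gas phase that comes to 37.8 kcal/mol.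

With the dispersion term left out, the calculation gives a 63.7 kcal/mol barrier in electronic energy above the minimum at the reactant end of the path at B3LYP/def2-SVP//B3LYP-D3(BJ)/def2-SVP in the gas phase. As for the term itself, at B3LYP-D3(BJ)/def2-SVP, in electronic energy, the D3(BJ) dispersion term moves the barrier, counted from the minimum at the reactant end of the path, by 0.4 kcal/mol, which counts as about the same. The same treatment has a reaction energy in electronic energy between the minima at the two ends of the path at B3LYP/def2-SVP//B3LYP-D3(BJ)/def2-SVP in the gas phase that comes to 37.0 kcal/mol.

The next level in the series delivers a 71.6 kcal/mol barrier in electronic energy above the minimum at the reactant end of the path at M06-2X/def2-TZVP//B3LYP-D3(BJ)/def2-SVP in the gas phase. Set against the level of the geometry, in electronic energy in the gas phase, the change from B3LYP-D3(BJ)/def2-SVP to M06-2X/def2-TZVP//B3LYP-D3(BJ)/def2-SVP raises the barrier, counted from the minimum at the reactant end of the path, by 8.3 kcal/mol. Between reactant and products it finds a reaction energy in electronic energy between the minima at the two ends of the path at M06-2X/def2-TZVP//B3LYP-D3(BJ)/def2-SVP in the gas phase that comes to 40.3 kcal/mol.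

The remaining level assigns the step a 67.3 kcal/mol barrier in electronic energy above the minimum at the reactant end of the path at ωB97M-V/def2-TZVP//B3LYP-D3(BJ)/def2-SVP in the gas phase. It also has a reaction energy in electronic energy between the minima at the two ends of the path at ωB97M-V/def2-TZVP//B3LYP-D3(BJ)/def2-SVP in the gas phase that comes to 39.8 kcal/mol. For the barrier, in electronic energy in the gas phase, the change from B3LYP-D3(BJ)/def2-SVP to ωB97M-V/def2-TZVP//B3LYP-D3(BJ)/def2-SVP raises the barrier, counted from the minimum at the reactant end of the path, by 4.0 kcal/mol.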